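`C1CC[CH:5]=[N+:4]([O-:3])C1.c1cc([C:2]#[CH:9])ccn1`

Let us start with what is on the board. One molecule has a six-membered ring holding one nitrogen, N4, which bears a formal positive charge and carries O3 with a formal negative charge. N4 is double-bonded to C5, and C5 bears one hydrogen. The other molecule is a terminal alkyne: C9 carries a hydrogen, and C2 carries a pyridine ring, attached at the carbon across that ring from its nitrogen. Here is the reaction as drawn: `C1CC[CH:5]=[N+:4]([O-:3])C1.c1cc([C:2]#[CH:9])ccn1>>c1cc([C:2]2=[CH:9][O:3][N:4]3CCCC[C@H:5]32)ccn1`.

As drawn, from left to right, this step is a 1,3-dipolar cycloaddition of a nitrone to an alkyne.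

Two new bonds form, C5-C2 and O3-C9. C5-N4 drops to a single bond, and C2-C9 drops to a double bond. The product has a new five-membered ring fused to the six-membered ring, with the pyridine ring on C2, right next to C5.

How high should the climb be, and how far down should the product lie? The forecaster reasoned that the pyridine ring would draw on the alkyne and lower its accepting orbital. That should ease the addition somewhat. The forecaster assumed that the locked ring would pay no conformational penalty, but that its hydrogens would add some resistance as C5 became tetrahedral. The forecaster expected a strongly exothermic reaction because a triple bond and the nitrone's pi system would give way to two sigma bonds and one carbon-carbon double bond. The weak nitrogen-oxygen single bond in the product should give some of that back.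

To put heights on this we need our ground rules: the level is ωB97M-V/def2-TZVP//B3LYP-D3(BJ)/def2-SVP in the gas phase, the energies are given in electronic energy and a barrier is counted from the separated molecules, unless something else is named. The climb from the two molecules comes out as a 9.3 kcal/mol barrier above the separated molecules, in electronic energy at ωB97M-V/def2-TZVP//B3LYP-D3(BJ)/def2-SVP in the gas phase. As for that height, the blind forecast of 13.0 kcal/mol for the barrier in electronic energy above the separated molecules at ωB97M-V/def2-TZVP//B3LYP-D3(BJ)/def2-SVP in the gas phase was 3.7 kcal/mol too high.

Next on the board we write a 10.4 kcal/mol barrier above the separated molecules, in electronic energy with zero-point energy at ωB97M-V/def2-TZVP//B3LYP-D3(BJ)/def2-SVP in the gas phase. Enthalpy comes along with a 10.1 kcal/mol barrier above the separated molecules, in enthalpy at ωB97M-V/def2-TZVP//B3LYP-D3(BJ)/def2-SVP in the gas phase. Then we turn to a 22.4 kcal/mol barrier above the separated molecules, in free energy (harmonic, 1 atm) at ωB97M-V/def2-TZVP//B3LYP-D3(BJ)/def2-SVP in the gas phase. Beside it we write a 23.6 kcal/mol barrier above the separated molecules, in free energy (low modes after Grimme, 1 atm) at ωB97M-V/def2-TZVP//B3LYP-D3(BJ)/def2-SVP in the gas phase.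

A standard state is the fixed reference concentration at which each dissolved species is counted in a free energy. That reference gives us a 20.5 kcal/mol barrier above the separated molecules, in free energy (harmonic, 1 M) at ωB97M-V/def2-TZVP//B3LYP-D3(BJ)/def2-SVP in the gas phase. Its companion entry is a 21.7 kcal/mol barrier above the separated molecules, in free energy (low modes after Grimme, 1 M) at ωB97M-V/def2-TZVP//B3LYP-D3(BJ)/def2-SVP in the gas phase.

Now to where the step leads. The path closes on a reaction energy of -40.6 kcal/mol between the minima at the two ends of the path, in electronic energy at B3LYP-D3(BJ)/def2-SVP in the gas phase. Our second entry is a reaction energy of -42.0 kcal/mol between the minima at the two ends of the path, in electronic energy at ωB97M-V/def2-TZVP//B3LYP-D3(BJ)/def2-SVP in the gas phase. The board ends with a reaction energy of -49.8 kcal/mol between the separate, relaxed molecules of the two sides, in electronic energy at ωB97M-V/def2-TZVP//B3LYP-D3(BJ)/def2-SVP in the gas phase. The blind forecast of -42.0 kcal/mol for the reaction energy in electronic energy between the separate, relaxed molecules of the two sides at ωB97M-V/def2-TZVP//B3LYP-D3(BJ)/def2-SVP in the gas phase was 7.8 kcal/mol too high.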